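Bonds to make and bonds to change, all named by the labels in `C/[C:3](C1OCCO1)=[S+:2]\[O-:1].FC(F)[C:5]#[CH:4]>>C[C@@:3]1(C2OCCO2)[S:2][O:1][C:5](C(F)F)=[CH:4]1`. Two bonds form here, C3-C4 and O1-C5. C3-S2 drops to a single bond, and C4-C5 goes from a triple bond as drawn to a double bond. O1 and S2 stay joined on both sides of the arrow. Reading the left side: C3 carries a methyl group and a ring holding two oxygens, S2 bears the formal plus charge, and O1 bears the formal minus charge. On the alkyne partner, C4 has the hydrogen and C5 has the difluoromethyl group. Reading the right side: O1, S2, C3, C4 and C5 make up a ring of five atoms, and the formal charges are gone.

The step drawn here, read from left to right, is a 1,3-dipolar cycloaddition of a sulfine (a thiocarbonyl oxide) to an alkyne.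

At the saddle point the reacting atoms form a ring of five atoms. The saddle point and the minima on both sides were optimised at B3LYP-D3(BJ)/def2-SVP, and each further level here is a single point on those geometries. How high is the barrier to this saddle point? And how far does that number differ from level to level on the same set of geometries?

What follows is electronic energy at B3LYP-D3(BJ)/def2-SVP in the gas phase wherever nothing else is named, with each barrier counted from the separated molecules.

Shifts come up for reading ahead of the barriers. Keeping the basis set and changing the method name, set against B3LYP-D3(BJ)/def2-SVP, B3LYP/def2-SVP//B3LYP-D3(BJ)/def2-SVP raises the barrier, counted from the separated molecules, by 8.4 kcal/mol, both in electronic energy in the gas phase. Keeping the method name and changing the basis set, set against B3LYP-D3(BJ)/def2-SVP, B3LYP-D3(BJ)/6-31G(d)//B3LYP-D3(BJ)/def2-SVP moves the barrier, counted from the separated molecules, by 0.2 kcal/mol, which counts as about the same, both in electronic energy in the gas phase.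

Now the barriers themselves, in that order of levels: the barrier in electronic energy above the separated molecules in the gas phase, always with the saddle point and the minima on both sides as optimised at B3LYP-D3(BJ)/def2-SVP, comes to 10.0 kcal/mol at B3LYP-D3(BJ)/def2-SVP, 18.4 kcal/mol at B3LYP/def2-SVP and 9.8 kcal/mol at B3LYP-D3(BJ)/6-31G(d).

The step as a whole is the remaining question: how much energy separates the relaxed molecules on the left from the relaxed product on the right? The calculation places the step at a reaction energy of -67.8 kcal/mol in electronic energy between the separate, relaxed molecules of the two sides at B3LYP-D3(BJ)/def2-SVP in the gas phase. Next comes a reaction energy of -61.1 kcal/mol in electronic energy between the separate, relaxed molecules of the two sides at B3LYP/def2-SVP//B3LYP-D3(BJ)/def2-SVP in the gas phase. The third value is a reaction energy of -65.8 kcal/mol in electronic energy between the separate, relaxed molecules of the two sides at B3LYP-D3(BJ)/6-31G(d)//B3LYP-D3(BJ)/def2-SVP in the gas phase. Outside that comparison, ωB97M-V/def2-TZVP, which benchmarks usually find more accurate, gives this step a barrier of 20.2 kcal/mol and a reaction energy of -56.2 kcal/mol on the same geometries.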